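`CC(=O)c1ccc([C-:4]([CH:7]=[CH2:6])[N+:9]#[C:1]C)cc1`

Three groups sit on C4 of the reactant as drawn: a benzene ring with an acetyl group in the para position, a vinyl group, and the nitrogen N9. The reaction reads `CC(=O)c1ccc([C-:4]([CH:7]=[CH2:6])[N+:9]#[C:1]C)cc1>>CC(=O)c1ccc([C:4]2=[CH:7][CH2:6][C:1](C)=[N:9]2)cc1`. The step drawn here, read from left to right, is a 1,5-electrocyclisation of a C-vinyl nitrile ylide.

In the reactant, C4 carries the formal negative charge and N9 the formal positive charge. Besides its bond to C4, N9 has a triple bond to C1, and C1 bears a methyl group. The vinyl group is made up of C7, which is bonded to C4 and bears one hydrogen, and C6, a methylene end, joined to C7 by a double bond. The chain C6, C7, C4, N9, C1 has C6 at one end and C1 at the other, and these two end atoms are the ones that become bonded. C1-C6 forms, and this is the one new bond between atoms that were previously unconnected. C7-C6 drops to a single bond, C4-C7 rises to a double bond, and C1-N9 drops to a double bond. The product bears no formal charges and contains a new five-membered ring of C4, C7, C6, C1 and N9, with the acetyl-substituted benzene ring on C4, the methyl group on C1 and two hydrogens on C6.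

In this class one molecule passes through the saddle point; its barriers here are measured from the reactant at its lowest located minimum, at B3LYP-D3(BJ)/def2-SVP, gas phase, on that level's own geometries and harmonic frequencies. The energy that vibrations keep at absolute zero, the zero-point energy, differs between starting point and saddle point: that difference is added to the electronic barrier. In electronic energy the barrier is 11.7 kcal/mol, with zero-point energy 11.2 kcal/mol: this step's correction comes to -0.5 kcal/mol. In the 73 steps counted for this class the median correction is -0.5 kcal/mol, four in five from -0.6 kcal/mol to -0.3 kcal/mol; this step's correction lies inside that range. With only the electronic barrier of a further step in hand: take off 0.5 kcal/mol, keep 0.2 kcal/mol as margin; at least four of five counted steps lay inside. Checked on this step itself: 11.2 kcal/mol from the rule, 11.2 kcal/mol from the calculation, a distance of 0.0 kcal/mol, inside the margin.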